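How high is the barrier for this step? I turn to the drawing. `[CoH:1]<-1(<-[CH2:6]=[CH:2]1C[C@@H]1C[C@]2(C(O[C@@H](C(O)(C)C)C2)=CC1=O)O)(<-[C-:4]#[O+])(<-[C-]#[O+])<-[P:3](C)(C)C>>[Co:1](<-[C-:4]#[O+])([CH2:6][CH2:2]C[C@@H]1C[C@@]2(O)C(=CC1=O)O[C@H](C2)C(C)(C)O)(<-[C-]#[O+])<-[P:3](C)(C)C`. I start at the metal. Cobalt Co1 holds hydrogen H1 and, side-on, the terminal alkene of C2 and C6. The ligands of Co1 at the start include trimethylphosphine and two carbon monoxide ligands. C2 carries a methylene that leads to a fused pair of rings, a six-membered ketone ring and a five-membered ring with an oxygen. That pair bears a tertiary alcohol and a hydroxy-substituted isopropyl group. In the end drawing C6 stays on Co1. The drawing shows an insertion of an alkene into a cobalt-hydrogen bond that gives the linear alkyl. C2-H1 forms while Co1-H1 and Co1-C2 turn into an agostic contact. I note my method before I read any value. Behind both geometries and energies stands the neural network potential OrbMol v2; OrbMol v2 imitates ωB97M-V/def2-TZVPD, and a small network trained at that level on similar steps corrected energies and geometries alike. All three points were computed with paired spins, as a singlet.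

The forecaster had the drawing, the kind of step, the method and a note on the starting form, and no number. The forecaster read the start as a saturated five-coordinate centre and the end as an unsaturated four-coordinate alkyl, probably helped by a weak contact from a neighbouring carbon-hydrogen bond. It judged that the metal-hydrogen bond and the side-on alkene hold, traded for a strong carbon-hydrogen bond and a metal-carbon bond, would nearly cancel, with the agostic contact and relief of crowding tipping the step slightly downhill. It reasoned that the alkene had to turn into the plane of the metal-hydrogen bond, giving up some back-donation, before H1 migrated to C2 while C6 stayed on the metal. The forecaster expected the hydrogen to move easily, its bonding orbital being nondirectional, but it judged the turn costlier with the electron-rich phosphine beside H1 and counted some crowding at the substituted carbon C2. It held that the carbonyls kept the metal from becoming too electron-rich. It expected a tight four-centred saddle point near the middle of the path, with H1 bridging the metal and C2 and the metal-hydrogen bond stretched only modestly.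

Now the calculation. Gas-phase electronic energy is meant, counted from the first minimum. I read off an activation barrier of 10.8 kcal/mol. The path started from one initial conformer. On the barrier the forecaster gave 12.0 kcal/mol, which is 1.2 kcal/mol too high. Next comes the balance of the whole step. Counted from the start, the final form is 1.8 kcal/mol higher. For end minus start the guess was -2.0 kcal/mol, 3.8 kcal/mol too low.

I want the forming bond now. C2-H1 passes from 1.64 Å at the top to 1.17 Å at the finish. For C2-H1 at the saddle point the guess stood at 1.70 Å, 0.06 Å too long. Then I take the bond to the metal that H1 leaves. At the outset Co1-H1 is 1.47 Å, at the top 1.49 Å, at the finish 1.75 Å. The guess of 1.56 Å for Co1-H1 in the transition state proved 0.07 Å too long. I follow the alkene next. Co1-C2 runs from 2.06 Å at the outset to 2.11 Å at the top and to 2.22 Å at the finish. At the outset C2-C6 is 1.40 Å, at the top 1.41 Å, at the finish 1.50 Å. At the top Co1-C6 is 2.05 Å, at the finish 1.95 Å. Then I check the ligands that stay. At the outset Co1-P3 is 2.15 Å, at the top 2.20 Å, at the finish 2.22 Å. Co1-C4 measures 1.76 Å at the top, against 1.80 Å at the outset and 1.75 Å at the finish.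

Now I picture the shape along the path. At the start the alkene lies across the line from Co1 to H1, and at the saddle point it is still partly turned. On Co1, P3 starts beside H1, and at the end it still stands beside H1. At the end H1 and C2 are held by Co1 in an agostic contact that is not drawn.

I keep some last notes for my own file. Forms with the ligands rearranged were not computed. No other reactive group of the molecule was tried. Electronic energies include no zero-point energy, while a hydrogen moves in this step.

The calculation did not choose which carbon ends on cobalt; the drawing set it.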